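Student: How does the ring of `O=C1CC=CCN1` come apart, and how high is the climb?

Start with what the drawing shows. The reactant, with labels `O=[C:5]1[NH:1][CH2:2][CH:6]=[CH:7][CH2:8]1`, is a ring of six atoms. C5 is the carbonyl carbon; it carries the oxygen and is bonded to N1 on one side and to the methylene C8 on the other. N1 bears one hydrogen and is bonded to the methylene C2. Between the two methylene groups sits the ring's double bond, C6 to C7. The products are `[CH2:8]=[CH:7][CH:6]=[CH2:2]` and `[NH:1]=[C:5]=O`. To get there, C5-C8 breaks and C2-N1 breaks. C8-C7 rises to a double bond, C7-C6 drops to a single bond, C6-C2 rises to a double bond, and C5-N1 rises to a double bond. All six reacting atoms lie on one ring, and that ring is also the shape of the transition state.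

What would one expect from the structures alone? The forecaster reasoned that six electrons move round a cycle, so it expected a single saddle without an intermediate. The forecaster thought that C5-C8 should hold on the longer of the two, since the carbonyl carbon would be the atom attacked first in the reverse sense. It reasoned that C2-N1 is polar and comparatively weak, and that it should therefore stretch before C5-C8. The forecaster judged the fragmentation to be endothermic, so the transition state should be product-like. The forecaster argued that the barrier should lie below that of an all-carbon ring of the same kind, but that two single bonds would still have to be given up with scant compensation.

Now walk along the path. Two conventions come before anything else: energies are given in electronic energy at B3LYP-D3(BJ)/def2-SVP in the gas phase, unless something else is named, and a barrier is counted from the minimum at the reactant end of the path. Also, the bond orders are of Wiberg's kind, in the IAO basis and the charges are IAO charges.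

Look at the two single bonds that hold the ring closed, some way into the stretch: at 24% of the stretch of the path in which the bonds change the electronic energy at B3LYP-D3(BJ)/def2-SVP in the gas phase is 40.9 kcal/mol above the minimum at the reactant end of the path, with C5-C8 at 1.73 Å (bond order 0.81), C2-N1 at 1.86 Å (0.81).

What to watch next is where the energy reaches its top and how the same two bonds stand there. The calculation gives this: at 58% of that stretch the energy is 65.9 kcal/mol, with C5-C8 at 2.08 Å (bond order 0.38), C2-N1 at 2.14 Å (0.34). That point is the saddle, and the climb to it comes out as a barrier of 65.9 kcal/mol in electronic energy above the minimum at the reactant end of the path at B3LYP-D3(BJ)/def2-SVP in the gas phase. On the same geometries, the second method gives a barrier of 71.3 kcal/mol in electronic energy above the minimum at the reactant end of the path at ωB97M-V/def2-TZVP//B3LYP-D3(BJ)/def2-SVP in the gas phase.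

With the path in hand, the expectations can be taken one at a time. On the height: the blind forecast of 45.0 kcal/mol for the barrier in electronic energy above the minimum at the reactant end of the path at B3LYP-D3(BJ)/def2-SVP in the gas phase came out 20.9 kcal/mol too low. On the place of the saddle: the blind forecast that the transition state would be late holds: judged by how far the bond changes have come, the transition state is late. On the number of stages: the forecast that the path would run in one stage holds: the path has a single stage. On the sequence of the two ring bonds: the forecast that C2-N1 would change before C5-C8 along the path has the numbers leaning for it: they put C2-N1 ahead, though not by enough on every measure for a firm call.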